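The forecaster had the structures, the bonds that change, the level of theory and the medium in front of it; it had no number of the calculation, neither an energy nor a distance. The step on the page is `C[N+:4](C)([C@@H:5](c1ccccc1)[CH:6]=[CH2:1])[O-:3]>>C[N:4](C)[O:3][CH2:1]/[CH:6]=[CH:5]/c1ccccc1`. The step drawn here, read from left to right, is a [2,3]-Meisenheimer rearrangement of an allylic amine oxide.

In the reactant, N4 carries two methyl groups, the oxygen O3 and the carbon C5, and it bears a formal positive charge, while O3 bears a formal negative charge. C5 holds the phenyl ring and a hydrogen, and it is joined through C6 to the terminal methylene carbon C1, with a double bond between C6 and C1. In the product, O3 stands between N4 and C1, N4 is neutral, and the double bond lies between C6 and C5, next to the phenyl ring and drawn trans. Reading the two sides against each other, C1-O3 forms, C5-N4 breaks, C1-C6 drops to a single bond and C6-C5 rises to a double bond.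

The forecaster reasoned that O3 would act as a strong internal nucleophile toward C1. It reasoned that the positively charged N4 would be a good leaving group at C5. The forecaster thought that the phenyl ring should matter most: as C5-N4 lengthened, C5 would acquire some cationic or radical character for the ring to delocalize. The new double bond was expected to be conjugated with the ring in the product. Both effects were expected to lower the barrier. The forecaster assumed that the reactant would be high in energy and that the step would run downhill. It concluded that the transition state should therefore resemble the reactant and be early. Both partial bonds were expected to be long at that point, the forming one and the breaking one alike. It guessed a definite figure for the barrier and a definite length for each of C1-O3 and C5-N4.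

The calculation locates a saddle point with a single imaginary frequency of 70i cm-1. Take the breaking bond, which starts as C5-N4 measuring 1.61 Å at the reactant end of the path. The saddle point has C5-N4 measuring 2.01 Å at the transition state; the forecast of 2.15 Å for C5-N4 turned out 0.14 Å too long, which counts as a hit. The forming bond ends as C1-O3 measuring 1.43 Å at the product end of the path. At the saddle point the structure shows C1-O3 measuring 2.66 Å at the transition state. The forecast of 2.05 Å for C1-O3 turned out 0.61 Å too short.

Distances alone leave open how far each bond has changed. Bond orders are Wiberg bond orders in the IAO basis and charges are IAO charges, at B3LYP-D3(BJ)/def2-SVP. On that scale the saddle point has C1-O3 with a bond order of 0.12 at the transition state and C5-N4 with a bond order of 0.46. Within the carbon chain the structure shows C1-C6 with a bond order of 1.79 and C6-C5 with a bond order of 1.18. Counted between the two ends of the path, C1-O3 has made 9% of its change in bond order, while C5-N4 has made 43% of its change in bond order. The two forming and breaking bonds have made 26% of their change in bond order on average, and the structure has a synchronicity of 0.36 at the transition state. The blind forecast that the transition state would be early holds: this is an early transition state. C5-N4 is further along than C1-O3 at the transition state. The motion over the saddle point divides between these two bonds: C5-N4 makes up 68% of the stretching of the two forming and breaking bonds in the imaginary mode, and C1-O3 makes up 32% of the stretching of the two forming and breaking bonds in the imaginary mode.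

The charges on the atoms of the new bond can be read at both points. For O3 the calculation places O3 with a charge of -0.69 e at the reactant end of the path and O3 with a charge of -0.53 e at the transition state. For C1 the values are C1 with a charge of -0.25 e at the reactant end of the path and C1 with a charge of -0.24 e at the transition state. The atoms of the breaking bond are next, with N4 with a charge of 0.28 e at the reactant end of the path and N4 with a charge of 0.23 e at the transition state. C5 comes in with C5 with a charge of -0.04 e at the reactant end of the path and C5 with a charge of -0.11 e at the transition state.

What remains is the energy: how high is the barrier, and where does the product lie? Unless something else is named, barriers are counted from the reactant at its lowest located minimum and given in electronic energy, in the gas phase, at ωB97M-V/def2-TZVP//B3LYP-D3(BJ)/def2-SVP. Across the step the calculation has a reaction energy that comes to -14.3 kcal/mol in electronic energy between the reactant and the product, each at its lowest located minimum at ωB97M-V/def2-TZVP//B3LYP-D3(BJ)/def2-SVP in the gas phase. The barrier is the last number to place. Level after level on the same structures (the saddle point and the minima on both sides, from B3LYP-D3(BJ)/def2-SVP), the barrier in electronic energy above the reactant at its lowest located minimum in the gas phase reads 6.0 kcal/mol at B3LYP-D3(BJ)/def2-SVP, 6.9 kcal/mol at B3LYP-D3(BJ)/def2-TZVP, 15.1 kcal/mol at M06-2X/6-311+G(d,p), 15.2 kcal/mol at M06-2X/def2-TZVP and 15.5 kcal/mol at ωB97M-V/def2-TZVP. The blind forecast of 22.0 kcal/mol for the barrier in electronic energy above the reactant at its lowest located minimum at ωB97M-V/def2-TZVP//B3LYP-D3(BJ)/def2-SVP in the gas phase turned out 6.5 kcal/mol too high.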